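The question is which two new bonds form when `[CH2-][N+]#CC` meets `C#Cc1cccnc1` in each of the two possible orientations, and whether the calculation separates those orientations.

Start with the groups on the reacting atoms. In `C[C:7]#[N+:3][CH2-:6]` a methyl group sits on C7, which is triply bonded to N3, the atom with the formal positive charge. N3 is also bonded to C6, a methylene end with the formal negative charge. In `c1cncc([C:4]#[CH:2])c1` a pyridine ring sits on C4, and C2 carries one hydrogen. C4 and C2 are joined by a triple bond. Four carbons therefore take part in the new bonds: C7 and C6 of one molecule, C4 and C2 of the other.

The fork lies in how these carbons pair up. The substituted carbon at substituted carbon path is drawn as `C[C:7]#[N+:3][CH2-:6].c1cncc([C:4]#[CH:2])c1>>C[C:7]1=[N:3][CH2:6][CH:2]=[C:4]1c1cccnc1`: C7-C4 forms and C6-C2 forms. The substituted carbon at unsubstituted carbon path is drawn as `C[C:7]#[N+:3][CH2-:6].c1cncc([C:4]#[CH:2])c1>>C[C:7]1=[N:3][CH2:6][C:4](c2cccnc2)=[CH:2]1`: C7-C2 forms and C6-C4 forms. Two bonds form on each path, and each product holds a five-membered ring: `C[C:7]1=[N:3][CH2:6][CH:2]=[C:4]1c1cccnc1` on one path, `C[C:7]1=[N:3][CH2:6][C:4](c2cccnc2)=[CH:2]1` on the other. N3 stands in the ring between C7 and C6 in each product. C4 and C2 are triply bonded in the alkyne and doubly bonded in each product, and C7-N3 likewise drops from a triple to a double bond. C7 and C4 are directly bonded in the one product, whereas C2 lies between them in the other.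

Two tools serve at the transition states: the bond orders are of Wiberg's kind, in the IAO basis and the charges are IAO charges, at B3LYP-D3(BJ)/def2-SVP. Three questions are open. How far has each new bond come on each path? How high is each barrier? Do the charges on the reacting carbons set the two transition states apart?

With C7 going to C4, the calculation finds that C7-C4 has made 15% of its change in bond order at the transition state of the substituted carbon at substituted carbon path, and C6-C2 has made 21% of its change in bond order. In the other orientation, with C7 going to C2, C7-C2 has made 20% of its change in bond order at the transition state of the substituted carbon at unsubstituted carbon path, and C6-C4 has made 14% of its change in bond order. As for position along the paths, the transition state is early in both paths.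

Now the energies. Energies are given in electronic energy at ωB97M-V/def2-TZVP//B3LYP-D3(BJ)/def2-SVP in the gas phase and a barrier is counted from the separated molecules, unless something else is named. In the calculation, the barrier in electronic energy above the separated molecules at ωB97M-V/def2-TZVP//B3LYP-D3(BJ)/def2-SVP in the gas phase on the substituted carbon at substituted carbon path, 6.6 kcal/mol, and that on the substituted carbon at unsubstituted carbon path, 7.4 kcal/mol, are about the same. Set directly against each other, the barrier in electronic energy above the separated molecules at ωB97M-V/def2-TZVP//B3LYP-D3(BJ)/def2-SVP in the gas phase of the substituted carbon at unsubstituted carbon path and that of the substituted carbon at substituted carbon path lie 0.8 kcal/mol apart, which counts as about the same. On the choice between the two orientations, the substituted carbon at substituted carbon path and the substituted carbon at unsubstituted carbon path lie too close to name a winner.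

Next come the transition states themselves. At the carbon bearing the methyl group, the charge on C7 at the transition state of the substituted carbon at substituted carbon path, 0.07 e, and that at the transition state of the substituted carbon at unsubstituted carbon path, 0.06 e, are about the same. The remaining reacting carbons of the one orientation come out as C6 with a charge of -0.27 e at the transition state of the substituted carbon at substituted carbon path, C4 with a charge of -0.06 e and C2 with a charge of -0.23 e. The other orientation has C6 with a charge of -0.25 e at the transition state of the substituted carbon at unsubstituted carbon path, C2 with a charge of -0.22 e and C4 with a charge of -0.07 e.

For the two ring products, the reaction energy in electronic energy between the separate, relaxed molecules of the two sides at ωB97M-V/def2-TZVP//B3LYP-D3(BJ)/def2-SVP in the gas phase on the substituted carbon at substituted carbon path, -96.3 kcal/mol, is higher than that on the substituted carbon at unsubstituted carbon path, -97.6 kcal/mol. A further comparison of the two barriers remains: the barrier in electronic energy above the separated molecules at B3LYP-D3(BJ)/def2-SVP in the gas phase on the substituted carbon at substituted carbon path, 3.5 kcal/mol, and that on the substituted carbon at unsubstituted carbon path, 3.7 kcal/mol, are about the same.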